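`Fc1cc(F)cc([C:2]#[CH:7])c1.C[B:8](C)[Cl:6]`

Start with the drawing. The alkyne is terminal: C7 carries one hydrogen, and C2 carries a benzene ring with two fluorine atoms on it. The boron atom B8 carries two methyl groups and the chlorine Cl6. The reaction as drawn: `Fc1cc(F)cc([C:2]#[CH:7])c1.C[B:8](C)[Cl:6]>>C[B:8](C)/[CH:7]=[C:2](/c1cc(F)cc(F)c1)[Cl:6]`. The step drawn here, read from left to right, is a haloboration of an alkyne, boron and the halogen adding to one side over four centres. Reading the two sides against each other, C7-B8 forms, C2-Cl6 forms and B8-Cl6 breaks, so boron ends up on the carbon with the hydrogen and chlorine on the carbon with the ring.

Questions for later me: how high is the barrier of this step, how does that number move from one kind of energy to the next, and from which starting point is it counted?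

Fix the convention first: energies are given in electronic energy at ωB97M-V/def2-TZVP//B3LYP-D3(BJ)/def2-SVP in the gas phase and a barrier is counted from the separated molecules, unless something else is named. The calculation gives a barrier of 17.4 kcal/mol in electronic energy above the separated molecules at ωB97M-V/def2-TZVP//B3LYP-D3(BJ)/def2-SVP in the gas phase.

Now go through the kinds of energy, one at a time. With zero-point energy included, the saddle point has a barrier of 18.3 kcal/mol in electronic energy with zero-point energy above the separated molecules at ωB97M-V/def2-TZVP//B3LYP-D3(BJ)/def2-SVP in the gas phase. Enthalpy comes next, with a barrier of 17.7 kcal/mol in enthalpy above the separated molecules at ωB97M-V/def2-TZVP//B3LYP-D3(BJ)/def2-SVP in the gas phase. Free energy opens with a barrier of 30.1 kcal/mol in free energy (harmonic, 1 atm) above the separated molecules at ωB97M-V/def2-TZVP//B3LYP-D3(BJ)/def2-SVP in the gas phase. A different treatment of the low modes brings a barrier of 31.3 kcal/mol in free energy (low modes after Grimme, 1 atm) above the separated molecules at ωB97M-V/def2-TZVP//B3LYP-D3(BJ)/def2-SVP in the gas phase.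

The standard state is the reference to which a free energy refers: a fixed molarity for dissolved species, a fixed pressure for a gas. Switching that reference, the harmonic treatment has a barrier of 28.2 kcal/mol in free energy (harmonic, 1 M) above the separated molecules at ωB97M-V/def2-TZVP//B3LYP-D3(BJ)/def2-SVP in the gas phase, and the treatment after Grimme has a barrier of 29.4 kcal/mol in free energy (low modes after Grimme, 1 M) above the separated molecules at ωB97M-V/def2-TZVP//B3LYP-D3(BJ)/def2-SVP in the gas phase.

Next question, the starting point. So far the zero has been the two separated molecules. The two partners also form a complex, and that minimum is a zero of its own. Counted from there, the saddle point has a barrier of 22.5 kcal/mol in electronic energy above the complex of the two partners at ωB97M-V/def2-TZVP//B3LYP-D3(BJ)/def2-SVP in the gas phase. The free energy with the low modes after Grimme gives a barrier of 24.0 kcal/mol in free energy (low modes after Grimme, 1 atm) above the complex of the two partners at ωB97M-V/def2-TZVP//B3LYP-D3(BJ)/def2-SVP in the gas phase. Counted from the complex of the two partners the barrier in electronic energy at B3LYP-D3(BJ)/def2-SVP in the gas phase is 6.9 kcal/mol higher than counted from the separated molecules. The depth of the complex is no sharp number here: in a double-zeta basis close partners borrow each other's basis functions, and that lowers both the complex and the transition state by a few kcal/mol against the separated molecules.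

Now where the step leads. The step has a reaction energy that comes to -6.2 kcal/mol in electronic energy between the minima at the two ends of the path at ωB97M-V/def2-TZVP//B3LYP-D3(BJ)/def2-SVP in the gas phase. It also has a reaction energy that comes to -7.9 kcal/mol in electronic energy between the minima at the two ends of the path at B3LYP-D3(BJ)/def2-SVP in the gas phase.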